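The bonds to be made and broken carry their atom labels in the reaction `CC(=O)N(C)[C:5](C)=[CH2:7].C[C:2](=[O:6])[O:9][OH:3]>>CC(=O)N(C)[C@@:5]1(C)[CH2:7][O:3]1.C[C:2]([OH:6])=[O:9]`. As drawn, from left to right, this step is an epoxidation of an alkene by a peracid (the Prilezhaev reaction). Three bonds form: C7-O3 and C5-O3 at the two alkene carbons, and H3-O6 at the carbonyl oxygen of the peracid. Two bonds break: O3-O9, the peroxide link, and O3-H3, the bond of the hydroxyl group at the end of that link. Three further bonds change their order as drawn: C7-C5 drops to a single bond, O9-C2 rises to a double bond, and C2-O6 drops to a single bond. The alkene partner `[CH2:7]=[C:5](C)N(C)C(C)=O` is a tertiary amide: its nitrogen atom carries a methyl group, an acetyl group and the alkene carbon C5. C5 also bears a methyl group and is doubly bonded to C7, a methylene end with two hydrogens and no other substituent. The oxidant `C[C:2](=[O:6])[O:9][OH:3]` is peracetic acid: C2 bears a methyl group, is doubly bonded to O6 and singly bonded to O9, and O9 is joined to O3, which carries H3. O3 passes from the peracid to the alkene, while H3 stays within the peracid fragment, moving from O3 to O6. The acetyl group and the nitrogen atom of the amide keep their bonds in this step. The epoxide `CC(=O)N(C)[C@@:5]1(C)[CH2:7][O:3]1` holds a new three-membered ring of C5, C7 and O3. C5 now bears the nitrogen atom, the methyl group, C7 and O3, four different groups, and the drawn structure gives it one configuration. The peracid fragment leaves as acetic acid, `C[C:2](=[O:9])[OH:6]`, with the former H3 on O6 and with O9 as its carbonyl oxygen. Gas phase, electronic energies, barriers from the separated molecules; the geometries come from B3LYP-D3(BJ)/def2-SVP. The barrier of this step: 13.6 kcal/mol at B3LYP/def2-SVP; 7.7 kcal/mol at B3LYP-D3(BJ)/def2-SVP; the move, -5.9 kcal/mol. Eight of ten of the 149 steps of its class computed alike show a move between -5.4 kcal/mol and -3.5 kcal/mol, with a median of -4.3 kcal/mol: this step lies under the lower end of that span. A next step of this class computed alike: its barrier at B3LYP/def2-SVP plus the class's median, give or take 1.1 kcal/mol, is what to expect at B3LYP-D3(BJ)/def2-SVP: it held in eight of ten or more of these steps. Tried on this step: 9.3 kcal/mol expected, 7.7 kcal/mol found at B3LYP-D3(BJ)/def2-SVP: off by 1.6 kcal/mol, outside the allowance.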